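How close does a forecast made from the structures alone come for this step, `O=[C:1]=[CH:3]F.CC(C)=[C:9]=[O:7]>>CC(C)=[C:9]1[C@H:3](F)[C:1](=O)[O:7]1`?

The forecaster reasoned that the carbon-carbon double bond between C1 and C3 should add across the carbon-oxygen double bond between C9 and O7. Before following that thought further, let us read the drawing together. As drawn, from left to right, this step is a [2+2] cycloaddition of two ketenes to a 4-alkylidene beta-lactone (the diketene type). Partner A is `O=[C:1]=[CH:3]F`, which bears C1 and C3, and partner B is `CC(C)=[C:9]=[O:7]`, which bears O7 and C9. The drawn product has a four-membered ring with one oxygen in it. The two new bonds are C3-C9 and C1-O7, and C3-C1 and C9-O7 each drops to a single bond. The two methyl groups stay on a carbon outside the ring, and that carbon is double-bonded to C9.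

Now back to the forecaster, who had only this drawing to go on. The forecaster reasoned that C3 should be the nucleophilic end of its carbon-carbon double bond and that C9 should be the electrophilic carbon. Attack of C3 on C9 was expected to be the leading event. Charge was expected to build on O7, and that oxygen should then close onto C1. The transition state should therefore be strongly asynchronous, with C3-C9 substantially advanced and C1-O7 still long. The forecaster concluded that these two bonds should average out to a central position along the path. The forecaster argued that the step should be moderately demanding because two cumulated pi bonds would have to bend.

Let us walk through the calculation patiently, one question at a time, and keep each number beside the question it answers. Take the carbon-carbon contact first. The calculation has C3-C9 measuring 2.05 Å at the transition state; the forecast of 1.95 Å for C3-C9 is 0.10 Å shorter than the calculated value and counts as a hit. The carbon-oxygen contact comes next. The optimised structure has C1-O7 measuring 2.18 Å; the forecast of 2.35 Å for C1-O7 is 0.17 Å longer than the calculated value. For comparison, the path ends with C3-C9 measuring 1.51 Å at the product end of the path and C1-O7 measuring 1.39 Å.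

Lengths are one way to follow a bond, and bond orders are another, so a word on the measure comes in here. In what comes now, the charges are IAO charges and the bond orders are of Wiberg's kind, in the IAO basis, at B3LYP-D3(BJ)/def2-SVP. The two new bonds stand at a bond order of 0.35 for C3-C9 at the transition state and a bond order of 0.19 for C1-O7. For the two drawn double bonds the values are a bond order of 1.33 for C3-C1 and a bond order of 1.57 for C9-O7. Expressed as progress, C3-C9 has covered 35% of the way to its product bond order, and C1-O7 has covered 18% of the way to its product bond order. The two forming bonds have made 27% of their change in bond order on average. The blind forecast that the transition state would be central does not hold: the saddle point is early. Turning to the course of the changes, along the path the bonds change in one stage, and along the path C3-C9 changes before C1-O7.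

Charge also passes between the molecules. In the computed structure, partner A has given up 0.19 e of charge at the transition state, and partner B has taken up 0.19 e of charge at the transition state. The frontier orbitals of the pair place the HOMO of partner B at -5.9 eV at B3LYP-D3(BJ)/def2-SVP and the LUMO of partner A at -2.3 eV at B3LYP-D3(BJ)/def2-SVP. The gap from the HOMO of partner B to the LUMO of partner A at B3LYP-D3(BJ)/def2-SVP, 3.7 eV, is smaller than the gap from the HOMO of partner A to the LUMO of partner B at B3LYP-D3(BJ)/def2-SVP, 5.8 eV.

That leaves the energy, and here the convention needs saying once. Unless something else is named, an energy here is an enthalpy at ωB97X-D/def2-TZVP on geometries from B3LYP-D3(BJ)/def2-SVP in the gas phase, and a barrier is counted from the separated molecules. Over the whole step the calculation gives a reaction energy in enthalpy between the separate, relaxed molecules of the two sides at ωB97X-D/def2-TZVP//B3LYP-D3(BJ)/def2-SVP in the gas phase that comes to -40.1 kcal/mol. Split into its terms, the 10.2 kcal/mol of electronic energy to distort partner A, the 12.5 kcal/mol of electronic energy to distort partner B and the electronic interaction energy of -10.8 kcal/mol between them add up to the barrier of 11.9 kcal/mol in electronic energy above the separated molecules at B3LYP-D3(BJ)/def2-SVP in the gas phase. The barrier itself comes out as a barrier in enthalpy above the separated molecules at ωB97X-D/def2-TZVP//B3LYP-D3(BJ)/def2-SVP in the gas phase that comes to 16.9 kcal/mol. The blind forecast of 26.0 kcal/mol for the barrier in enthalpy above the separated molecules at ωB97X-D/def2-TZVP//B3LYP-D3(BJ)/def2-SVP in the gas phase lies 9.1 kcal/mol over the calculated value.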